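Question: for the cycloaddition `CC[c:2]1o[cH:8][cH:4][cH:3]1.O=C[C:5](Br)=[CH2:9]>>CC[C@:2]12O[C@H:8]([CH:4]=[CH:3]1)[C@@:5](Br)(C=O)[CH2:9]2`, which bonds change, and how does its calculated barrier depend on the level of theory?

Answer. The new bonds are C2-C9 and C8-C5, and both of them form in this one step. C2 is the ring carbon of `CC[c:2]1[cH:3][cH:4][cH:8]o1` that bears the ethyl group, and C8 is the unsubstituted ring carbon on the other side of the ring oxygen. C9 is the methylene end of `[CH2:9]=[C:5](Br)C=O`, and C5 is the carbon that carries both the bromine and the aldehyde group. Within the diene, C2-C3 drops to a single bond and C4-C8 drops to a single bond, while C3-C4 rises to a double bond. In the other partner, C9-C5 drops to a single bond. The product `CC[C@@]12C=C[C@@H](O1)[C@@](Br)(C=O)C2` is an oxygen-bridged bicycle. At the saddle point the reacting atoms form a ring of six atoms; its shape is exo, and the aldehyde carbonyl group is s-cis to the reacting C9-C5 double bond. The saddle point and the minima on both sides were optimised at B3LYP-D3(BJ)/def2-SVP, and every other level is a single point on those geometries.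

How high is the barrier, and what is the reaction energy? As a convention, energies are given in electronic energy at B3LYP-D3(BJ)/def2-SVP in the gas phase, unless something else is named, and a barrier is counted from the separated molecules. The geometry's own level yields an 11.1 kcal/mol barrier in electronic energy above the separated molecules at B3LYP-D3(BJ)/def2-SVP in the gas phase. The step ends with a reaction energy of -11.0 kcal/mol in electronic energy between the separate, relaxed molecules of the two sides at B3LYP-D3(BJ)/def2-SVP in the gas phase.

What do the remaining levels give? Take the plain variant of the same functional to begin with. The single points return a 20.7 kcal/mol barrier in electronic energy above the separated molecules at B3LYP/6-31G(d)//B3LYP-D3(BJ)/def2-SVP in the gas phase. As for the shift, set against B3LYP-D3(BJ)/def2-SVP, B3LYP/6-31G(d)//B3LYP-D3(BJ)/def2-SVP raises the barrier, counted from the separated molecules, by 9.6 kcal/mol, both in electronic energy in the gas phase. The product side comes with a reaction energy of -2.4 kcal/mol in electronic energy between the separate, relaxed molecules of the two sides at B3LYP/6-31G(d)//B3LYP-D3(BJ)/def2-SVP in the gas phase.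

Next comes the triple-zeta basis set. Here the calculation finds a 14.8 kcal/mol barrier in electronic energy above the separated molecules at B3LYP-D3(BJ)/def2-TZVP//B3LYP-D3(BJ)/def2-SVP in the gas phase. In this case, set against B3LYP-D3(BJ)/def2-SVP, B3LYP-D3(BJ)/def2-TZVP//B3LYP-D3(BJ)/def2-SVP raises the barrier, counted from the separated molecules, by 3.7 kcal/mol, both in electronic energy in the gas phase. Beside it stands a reaction energy of -5.7 kcal/mol in electronic energy between the separate, relaxed molecules of the two sides at B3LYP-D3(BJ)/def2-TZVP//B3LYP-D3(BJ)/def2-SVP in the gas phase.

Two other functionals remain. One of them has a 10.7 kcal/mol barrier in electronic energy above the separated molecules at PBE0-D3(BJ)/def2-TZVP//B3LYP-D3(BJ)/def2-SVP in the gas phase. For it, set against B3LYP-D3(BJ)/def2-SVP, PBE0-D3(BJ)/def2-TZVP//B3LYP-D3(BJ)/def2-SVP moves the barrier, counted from the separated molecules, by 0.3 kcal/mol, which counts as about the same, both in electronic energy in the gas phase. Its single points also supply a reaction energy of -15.4 kcal/mol in electronic energy between the separate, relaxed molecules of the two sides at PBE0-D3(BJ)/def2-TZVP//B3LYP-D3(BJ)/def2-SVP in the gas phase.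

The range-separated level comes out with a 13.9 kcal/mol barrier in electronic energy above the separated molecules at ωB97X-D/def2-SVP//B3LYP-D3(BJ)/def2-SVP in the gas phase. Set against B3LYP-D3(BJ)/def2-SVP, ωB97X-D/def2-SVP//B3LYP-D3(BJ)/def2-SVP raises the barrier, counted from the separated molecules, by 2.8 kcal/mol, both in electronic energy in the gas phase. Its companion number is a reaction energy of -16.2 kcal/mol in electronic energy between the separate, relaxed molecules of the two sides at ωB97X-D/def2-SVP//B3LYP-D3(BJ)/def2-SVP in the gas phase.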